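`C[C:3]#[N+:4][S-:5].C[C:1](c1cccs1)=[O:7]`

One group separates the two reactions discussed in this case: the substituent on C3 is a methyl group in one member and a cyanomethyl group in the other, and nothing else in the structures differs. The methyl member joins `CC#[N+][S-]` to the ketone `CC(=O)c1cccs1`, drawn with labels as `C[C:3]#[N+:4][S-:5].C[C:1](c1cccs1)=[O:7]>>C[C:3]1=[N:4][S:5][C@:1](C)(c2cccs2)[O:7]1`. The cyanomethyl member brings `N#CC[C:3]#[N+:4][S-:5]` to the same ketone. In that group a methylene carbon links the cyano group to C3.

The changed group stands directly on a reacting atom: C3 gains a bond in this step. C3-O7 forms, S5-C1 forms, C3-N4 drops to a double bond, and O7-C1 drops to a single bond. Each product holds a new five-membered ring. Two matters are open at this point. What does the change of group do to the barrier? And does its mark fall on the new bond at the changed carbon alone, or also on the other new bond, S5-C1?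

Now the energies. Energies are given in electronic energy at ωB97M-V/def2-TZVP//B3LYP-D3(BJ)/def2-SVP in the gas phase and a barrier is counted from the separated molecules, unless something else is named. For the step as drawn, from the cyanomethyl member to the methyl member the barrier in electronic energy above the separated molecules at ωB97M-V/def2-TZVP//B3LYP-D3(BJ)/def2-SVP in the gas phase goes up by 3.7 kcal/mol, from 4.4 kcal/mol to 8.1 kcal/mol.

The transition states come next. The bond orders are of Wiberg's kind, in the IAO basis and the charges are IAO charges, at B3LYP-D3(BJ)/def2-SVP. As to the position along the path, the transition state is early in both members. The bond to ask about at the changed carbon is C3-O7, and its partner in the ring closure is S5-C1. How far has each come in the methyl member? At the transition state of the methyl member, C3-O7 and S5-C1 are about equally far along. How evenly do the two new bonds change across the pair? In the optimised structures, the synchronicity at the transition state of the cyanomethyl member, 0.88, is smaller than that at the transition state of the methyl member, 1.00. Several further quantities can be set side by side: the two members are about the same in the mean share of their change in bond order that the two forming bonds have made, the charge on S5, the charge on O7 and the charge on C1, all at the transition state. For the atom bearing the changed group, the calculation shows a charge of 0.23 e on C3 at the transition state of the cyanomethyl member beside a charge of 0.25 e on C3 at the transition state of the methyl member.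

Where does the step end? The reaction energy in electronic energy between the separate, relaxed molecules of the two sides at ωB97M-V/def2-TZVP//B3LYP-D3(BJ)/def2-SVP in the gas phase for the cyanomethyl member, -40.2 kcal/mol, is lower than that for the methyl member, -33.7 kcal/mol. And what of the barriers at the level of the geometries? In the calculation, the barrier in electronic energy above the separated molecules at B3LYP-D3(BJ)/def2-SVP in the gas phase for the cyanomethyl member, -0.2 kcal/mol, is lower than that for the methyl member, 4.1 kcal/mol.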